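How high is the barrier for `CC(=O)OC[C:1](=[O:6])[CH2:7][SiH3:5]>>CC(=O)OC[C:1]([O:6][SiH3:5])=[CH2:7]`, and what does its transition state look like?

The forecaster pictured a tight ring through Si5, C7, C1 and O6 on seeing nothing but these structures. As drawn, from left to right, this step is a 1,3-shift of a silyl group from carbon to oxygen.

Read the drawing with me now, and check each statement against the labels in the reaction. In the reactant Si5 carries three hydrogens and sits on C7, a methylene carbon joined to the carbonyl carbon C1. O6 is the oxygen of that carbonyl. C1 also bears a second methylene group, which leads through an oxygen to the ester group. In the product Si5 sits on O6, and C7 has become a methylene end. Si5-O6 forms and Si5-C7 breaks. In the same step C7-C1 rises to a double bond and C1-O6 drops to a single bond.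

Now let us follow the reasoning from that drawing. The forecaster reasoned that silicon could expand its coordination and hold partial bonds to C7 and O6 at once. The forecaster expected the closed ring and poor orbital overlap to cost energy, even with a net change that should run downhill. Trading a silicon-carbon bond for a stronger silicon-oxygen bond was thought to favour the product. The forecaster reasoned that a silyl group with only hydrogens on silicon should keep the barrier toward the lower end of what such shifts cost. The forecaster expected Si5-C7 to be clearly stretched at the transition state. The forecaster expected Si5-O6 to be still long there. The forecaster judged the two partial bonds to be roughly equally developed, and it concluded that the transition state should be central. The forecaster reasoned that the energy released should be too weak a pull toward the reactant side to change that.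

With those expectations on the table, let us open the calculation. Here is the convention for every energy that comes next: unless something else is named, barriers are counted from the reactant at its lowest located minimum and given in electronic energy, in the gas phase, at ωB97M-V/def2-TZVP//B3LYP-D3(BJ)/def2-SVP. For this shift of the silyl group, the calculation gives a barrier of 30.0 kcal/mol at ωB97M-V/def2-TZVP//B3LYP-D3(BJ)/def2-SVP in the gas phase, in electronic energy, above the reactant at its lowest located minimum. The blind forecast of 32.0 kcal/mol for the barrier in electronic energy above the reactant at its lowest located minimum at ωB97M-V/def2-TZVP//B3LYP-D3(BJ)/def2-SVP in the gas phase proved 2.0 kcal/mol too high, which counts as a hit. For the whole step, the computed figure is a -5.9 kcal/mol reaction energy at ωB97M-V/def2-TZVP//B3LYP-D3(BJ)/def2-SVP in the gas phase, in electronic energy, between the reactant and the product, each at its lowest located minimum. The path runs in one stage.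

Let us take the two bonds that carry silicon, one at a time. The breaking bond starts with Si5-C7 measuring 1.90 Å at the reactant end of the path, and the optimised saddle point has Si5-C7 measuring 2.26 Å at the transition state. The forecast of 2.25 Å for Si5-C7 proved 0.01 Å too short, which counts as a hit.

Now the forming bond. It settles with Si5-O6 measuring 1.69 Å at the product end of the path, and the saddle point has Si5-O6 measuring 1.93 Å at the transition state. The forecast of 2.05 Å for Si5-O6 proved 0.12 Å too long, which counts as a hit.

For the look of the transition state we need two further quantities: bond orders are Wiberg bond orders in the IAO basis and charges are IAO charges, at B3LYP-D3(BJ)/def2-SVP. The saddle point carries a bond order of 0.44 for Si5-O6 at the transition state and a bond order of 0.41 for Si5-C7. The two bonds at C1 stand at a bond order of 1.37 for C7-C1 and a bond order of 1.38 for C1-O6. For silicon the calculation has 0.64 e on Si5 at the reactant end of the path and 0.76 e on Si5 at the transition state. For O6 the pair is -0.40 e on O6 at the reactant end of the path and -0.49 e on O6 at the transition state. For C7 the pair is -0.58 e on C7 at the reactant end of the path and -0.53 e on C7 at the transition state.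

Last comes the progress of the two silicon bonds. Si5-O6 has made 56% of its change in bond order. Si5-C7 has made 55% of its change in bond order. Across the pair, the two forming and breaking bonds have made 55% of their change in bond order on average. The calculation assigns a synchronicity of 0.99 at the transition state. The blind forecast that the transition state would be central holds: this is a central transition state.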